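`C[N+:7](C)([C@H:2](c1cc(F)cc(F)c1)[CH:3]=[CH2:8])[O-:4]`

Two methyl groups and an oxygen atom sit on the nitrogen N7, and a difluorophenyl ring and a vinyl group sit on the neighbouring carbon C2, in the reaction `C[N+:7](C)([C@H:2](c1cc(F)cc(F)c1)[CH:3]=[CH2:8])[O-:4]>>C[N:7](C)[O:4][CH2:8]/[CH:3]=[CH:2]/c1cc(F)cc(F)c1`. As drawn, from left to right, this step is a [2,3]-Meisenheimer rearrangement of an allylic amine oxide. In the reactant, N7 has four bonds, to the two methyl carbons, to O4 and to C2, and carries a formal positive charge. O4 is bonded to N7 alone and carries a formal negative charge, so the molecule is neutral overall. C2 bears one hydrogen and is a stereocentre, with N7, C3 and the aryl ring as its other three substituents. The aryl ring has a fluorine atom at each of the two positions meta to C2. C3 bears one hydrogen and is doubly bonded to C8, the methylene end of the vinyl group. Read from the oxygen, the reacting atoms form an open chain, O4, N7, C2, C3, C8, with O4 and C8 at its two ends. C8-O4 forms, joining these two ends. C2-N7 breaks, which detaches the nitrogen from the carbon that carries the aryl ring. C8-C3 drops to a single bond, and C3-C2 rises to a double bond. The nitrogen-oxygen bond is present on both sides of the arrow, as are the two methyl groups on N7 and the aryl ring on C2. In the product, O4 bridges N7 and the methylene carbon C8. N7, now with three bonds, and O4, now with two, carry no formal charge. C2 is now an alkene carbon, and the molecule has no stereocentre. The new double bond is drawn trans, with C8 and the aryl ring on opposite sides of it. In this class one molecule passes through the saddle point; level, geometries and harmonic frequencies: B3LYP-D3(BJ)/def2-SVP, gas phase; both barriers count from the reactant at its lowest located minimum. Zero-point energy is what a molecule's vibrations keep at absolute zero; a barrier takes in its change from starting point to saddle point. The barrier goes from 6.1 kcal/mol in electronic energy to 5.1 kcal/mol with zero-point energy: by -1.0 kcal/mol. 33 reactions of the class are counted: their median correction is -1.5 kcal/mol, and four of five run from -1.7 kcal/mol to -0.9 kcal/mol. For a further reaction of the class: its electronic barrier less 1.5 kcal/mol, margin 0.6 kcal/mol: enough in at least four of five counted reactions. Here: 4.6 kcal/mol with the median correction, 5.1 kcal/mol by the calculation: 0.5 kcal/mol apart, inside the margin. On the same geometries the more reliable ωB97M-V/def2-TZVP gives this step an electronic barrier of 14.4 kcal/mol.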